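I read the drawing before anything else: `C[S@@:5](=[O:2])[C:9]1(c2cccnc2)CC[CH2:6]1>>C[S:5][OH:2].c1cncc([C:9]2=[CH:6]CC2)c1`. Sulfur S5 carries a methyl group and O2, joined to it by a double bond as drawn. S5 also sits on C9. C9 holds a pyridine ring as well. The reactant contains a four-membered carbon ring. C9 is a member of that ring, and C6 is its neighbour there. C6 bears H6. That places a hydrogen on the carbon next to the one carrying sulfur.

Now the right-hand side. The methyl group stays on S5, and O2 now carries the former H6. S5, O2 and H6 end up in one small molecule, apart from the ring. The ring survives with C6 and C9 in it, and the pyridine ring stays on C9. I count the changes, one bond at a time. H6-O2 forms. H6-C6 breaks. C9-S5 breaks. C6-C9 rises to a double bond. S5-O2 drops to a single bond.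

As drawn, from left to right, this step is a sulfoxide syn elimination.

I commit to that list of bonds. What I want next is the height of the saddle point between the two ends. How high is it? Does a change of level move that figure, and by how much? I fix the convention before I quote anything. Unless something else is named, an energy here is an electronic energy at ωB97M-V/def2-TZVP on geometries from B3LYP-D3(BJ)/def2-SVP in the gas phase and a barrier is counted from the reactant at its lowest located minimum.

For this step the calculation arrives at a barrier of 37.4 kcal/mol above the reactant at its lowest located minimum, in electronic energy at ωB97M-V/def2-TZVP//B3LYP-D3(BJ)/def2-SVP in the gas phase.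

Now I hold the structures fixed and change the level alone. What does each level give? One set of structures, the saddle point and the minima on both sides as optimised at B3LYP-D3(BJ)/def2-SVP, gives a barrier in electronic energy above the reactant at its lowest located minimum in the gas phase of 22.4 kcal/mol at B3LYP-D3(BJ)/def2-SVP, 31.2 kcal/mol at M06-2X/6-311+G(d,p), 28.8 kcal/mol at ωB97X-D/def2-SVP, 36.1 kcal/mol at ωB97X-D/def2-TZVP and 37.4 kcal/mol at ωB97M-V/def2-TZVP.

I take the level that made the geometries as my reference. How far does each of the others stand from it? I go through them in turn. From B3LYP-D3(BJ)/def2-SVP to M06-2X/6-311+G(d,p)//B3LYP-D3(BJ)/def2-SVP the barrier, counted from the reactant at its lowest located minimum, rises by 8.8 kcal/mol; both barriers are in electronic energy in the gas phase. Next, from B3LYP-D3(BJ)/def2-SVP to ωB97X-D/def2-SVP//B3LYP-D3(BJ)/def2-SVP the barrier, counted from the reactant at its lowest located minimum, rises by 6.4 kcal/mol; both barriers are in electronic energy in the gas phase. Then, from B3LYP-D3(BJ)/def2-SVP to ωB97X-D/def2-TZVP//B3LYP-D3(BJ)/def2-SVP the barrier, counted from the reactant at its lowest located minimum, rises by 13.7 kcal/mol; both barriers are in electronic energy in the gas phase.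

I leave the climb there. Where does the step lead?

The step has a reaction energy that comes to 13.6 kcal/mol between the minima at the two ends of the path, in electronic energy at ωB97M-V/def2-TZVP//B3LYP-D3(BJ)/def2-SVP in the gas phase. The path carries a reaction energy that comes to 3.8 kcal/mol between the minima at the two ends of the path, in electronic energy at B3LYP-D3(BJ)/def2-SVP in the gas phase.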